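The reactant `[H]/N=[C:4](/C)[NH:2]C[N:6]=[O:8]` carries two functional ends joined by one methylene group. On one side stands an amidine carbon, C4, which bears a methyl group, a doubly bonded imine nitrogen with its hydrogen, and the amine nitrogen N2. N2 keeps one hydrogen of its own and is tied through the methylene carbon to the nitroso nitrogen N6, which is doubly bonded to O8. In the product `[H]/N=[C:4](/C)[O:8][N:6]1C[NH:2]1` the amidine carbon sits on oxygen, and N2, the methylene carbon and N6 make up a three-membered ring. Reading the two drawings against each other gives the list of changes. N2-N6 forms. C4-O8 forms. N2-C4 breaks. N6-O8 drops to a single bond. At the saddle point the reacting atoms N2, C4, O8 and N6 form a ring of four atoms.

From the structures alone, the forecaster reasoned that the oxygen would add to the amidine carbon at the outset, giving a carbon of tetrahedral character. It reasoned that N2-C4 should weaken only once a third heteroatom was attached to C4. The forecaster pictured N2 then carrying its lone pair toward N6, so that the small ring would close at the end. An addition phase and then a phase of fragmentation and ring closure were therefore expected on one path through a single saddle point. The forecaster argued that the transition state should lie close to the product, since a firm carbon-nitrogen bond would have to be given up and a small ring built. A poor oxygen nucleophile, the loss of the amidine bond and the cost of the small ring were expected to make the climb a costly one.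

The path itself can now be followed from the reactant end. Two conventions come in at this point: bond orders are Wiberg bond orders in the IAO basis, and the level is B3LYP-D3(BJ)/def2-SVP in the gas phase and the energies are given in electronic energy, unless something else is named; a barrier is counted from the minimum at the reactant end of the path. The thing to look at near the start of the stretch is how the two nitrogens stand to each other, and how C4 stands to its old and its new partner: at 26% of the stretch of the path in which the bonds change the electronic energy at B3LYP-D3(BJ)/def2-SVP in the gas phase is 44.4 kcal/mol above the minimum at the reactant end of the path, with N2-N6 at 1.86 Å (bond order 0.31), C4-O8 at 2.18 Å (0.07), N2-C4 at 1.51 Å (0.92). How do the two forming bonds relate in sequence? In the calculation, along the path C4-O8 lags behind N2-N6. The forecast that the oxygen would add before the small ring closed therefore does not hold. On the making of the oxygen bond against the loss of the nitrogen bond at C4, the blind forecast that C4-O8 would change before N2-C4 along the path stays open: the calculation does not settle it. Where does the top of the path lie? The answer is that the transition state lies at 56% of the stretch of the path in which the bonds change. The blind forecast that the transition state would be late does not hold: judged by how far the bond changes have come, the transition state is central. As to the shape of the profile, the forecast that the path would run in two stages does not hold: the path has a single stage. The height of the saddle point is the next question, and the path's own level yields a barrier of 74.9 kcal/mol in electronic energy above the minimum at the reactant end of the path at B3LYP-D3(BJ)/def2-SVP in the gas phase. Single-point energies on the same geometries give a barrier of 73.2 kcal/mol in electronic energy above the minimum at the reactant end of the path at ωB97M-V/def2-TZVP//B3LYP-D3(BJ)/def2-SVP in the gas phase. For the height, the blind forecast of 48.0 kcal/mol for the barrier in electronic energy above the minimum at the reactant end of the path at B3LYP-D3(BJ)/def2-SVP in the gas phase was 26.9 kcal/mol too low. What remains is the product end of the stretch, where the three-membered ring and the new link from C4 to oxygen can be inspected: at 100% of the stretch of the path in which the bonds change the electronic energy at B3LYP-D3(BJ)/def2-SVP in the gas phase is 42.5 kcal/mol above the minimum at the reactant end of the path, with N2-N6 at 1.46 Å (bond order 0.99), C4-O8 at 1.46 Å (0.89), N2-C4 at 2.24 Å (0.07).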